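`C/[CH:6]=[C:3](/O)N[O:8][CH:1]=O`

The forecaster reasoned that C6 would act as the nucleophilic end of the carbon-carbon double bond and C1 as the electrophile. It thought that the hydroxyl group and the nitrogen on C3 should both push electron density toward C6. It also thought that O8 should be willing to let go of C1 and be handed to C3.

What do the drawn structures themselves say? The reactant is `C/[CH:6]=[C:3](/O)N[O:8][CH:1]=O` and the product is `C[C@H:6]([CH:1]=O)[C@@:3]1(O)N[O:8]1`. C1-C6 forms. C3-O8 forms and closes a three-membered ring of C3, nitrogen and O8. C1-O8 breaks. C3-C6 drops to a single bond. The reacting atoms C1, C6, C3 and O8 make a ring of four atoms at the saddle point.

The forecaster expected the step to cost energy, because a small ring with two heteroatoms would be created and the double bond would be spent. From that it inferred that the transition state should be late, with both new bonds expected to be well developed. The forecaster expected a high barrier, because the formyl group would have to be moved a long distance while the small ring is made. Its guess for C1-C6 was the longer of its two guessed lengths for the new bonds.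

What has to be known first is the geometry. The calculation gives lengths of 1.78 Å for C1-C6 and 2.00 Å for C3-O8 and 1.75 Å for C1-O8 at the transition state. Distances alone leave open how much bonding each contact holds, and for that a definition is needed: by bond order is meant the Wiberg bond order in the IAO basis, by charge the IAO charge, at B3LYP-D3(BJ)/def2-SVP on the data set's geometries. With it the calculation gives a bond order of 0.62 for C1-C6 at the transition state, a bond order of 0.20 for C3-O8 and a bond order of 0.53 for C1-O8. The former double bond shows a bond order of 1.19 for C3-C6. How do the two new bonds compare? At the transition state, C3-O8 is less advanced than C1-C6. On how far each has come: C1-C6 stands at 64% of its change in bond order at the transition state, and C3-O8 stands at 20% of its change in bond order. For the breaking bond, C1-O8 stands at 54% of its change in bond order. Over the whole set, the three forming and breaking bonds have made 46% of their change in bond order on average.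

How is the charge spread over the four-membered ring? The calculation puts 0.30 e on C1 and -0.40 e on O8. On the two carbons of the former double bond it puts 0.45 e on C3 and -0.23 e on C6.

Now the energies, and a sceptic asks first whose they are and how they are counted. For everything that comes next, the level is B3LYP-D3/TZVP in the gas phase and the energies are given in electronic energy, unless something else is named; a barrier is counted from the reactant as the data set optimised it on its own. The energies are the RGD1 data set's own, at B3LYP-D3/TZVP; the set assigned the saddle point to this reaction with a trained classifier and reports no path followed from it at a DFT level; bond orders and charges are ours, at B3LYP-D3(BJ)/def2-SVP on the data set's geometries. How high is the saddle point? The calculation gives a barrier of 55.9 kcal/mol in electronic energy at B3LYP-D3/TZVP in the gas phase (above the reactant as the data set optimised it on its own). What does the step cost overall? The calculation gives a reaction energy of 10.7 kcal/mol in electronic energy at B3LYP-D3/TZVP in the gas phase (between the molecules of the two sides, each as the data set optimised it on its own). For the way back it gives a reverse barrier of 45.2 kcal/mol in electronic energy at B3LYP-D3/TZVP in the gas phase (above the product as the data set optimised it on its own).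

That leaves the guesses, one at a time. On the height: the blind forecast of 40.0 kcal/mol for the barrier in electronic energy at B3LYP-D3/TZVP in the gas phase (above the reactant as the data set optimised it on its own) came out 15.9 kcal/mol too low. On the carbon-carbon contact: the blind forecast of 2.10 Å for C1-C6 at the transition state came out 0.32 Å too long. On the ring-closing contact: the forecast of 1.90 Å for C3-O8 came out 0.10 Å too short, which counts as a hit. On where the saddle point stands: the blind forecast that the transition state would be late does not hold: the saddle point is central.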